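`N#Cc1cccc(/[CH:9]=[CH:8]\[CH2:5][O:4][C:2]#[N:7])c1>>N#Cc1cccc([C@H:9]([N:7]=[C:2]=[O:4])[CH:8]=[CH2:5])c1`

`CC(C)O/[CH:9]=[CH:8]\[CH2:5][O:4][C:2]#[N:7]>>CC(C)O[C@@H:9]([CH:8]=[CH2:5])[N:7]=[C:2]=[O:4]`

Each of the two reactions drawn here, read from left to right, is a [3,3]-sigmatropic rearrangement of an allylic cyanate or thiocyanate to an isocyanate or isothiocyanate.

The 3-cyanophenyl member and the isopropoxy member share one reacting framework: an alkene C8-C9 whose C8 carries the methylene carbon C5, and on C5 a cyanate group in which O4 is bonded to C2 and C2 is triply bonded to N7. Each reactant is an allylic cyanate. In both reactions N7-C9 forms and O4-C5 breaks, and at the transition state the reacting atoms form a ring of six atoms. In the same step C5-C8 rises to a double bond, C8-C9 drops to a single bond, C2-O4 rises to a double bond and N7-C2 drops to a double bond.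

The one group that is changed stands on C9, the alkene carbon that receives N7. In the 3-cyanophenyl member, C9 is bonded directly to a benzene ring, and that ring carries a cyano group meta to C9, outside the reacting atoms. In the isopropoxy member, C9 is bonded directly to the oxygen of an isopropoxy group. Each product is an allylic isocyanate: C9 holds N7 of the isocyanate group, a hydrogen and the varied group, and C8 and C5 make up a terminal vinyl group.

The kind of energy and the level stay the same throughout: electronic energy, at B3LYP-D3(BJ)/def2-SVP; a gap is called only where it is larger than 1.0 kcal/mol; no structure is optimised anew in the solvent model: the geometries are the gas-phase ones; the two barriers have the same kind of zero: the reactant at its lowest located minimum.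

In the gas phase the calculation gives 14.9 kcal/mol for the 3-cyanophenyl member and 9.3 kcal/mol for the isopropoxy member, a gap of 5.6 kcal/mol with the isopropoxy member as the lower.

The 3-cyanophenyl member comes to a barrier of 14.3 kcal/mol in a conductor-like polarizable continuum model of toluene, the isopropoxy member to one of 7.5 kcal/mol; the gap is 6.8 kcal/mol, and the lower barrier is the isopropoxy member's.

The 3-cyanophenyl member's barrier moves by -0.6 kcal/mol from the gas phase to the conductor-like model of toluene, the isopropoxy member's by -1.8 kcal/mol; the gap between the two, counted as the isopropoxy member's barrier less the 3-cyanophenyl member's, changes from -5.6 kcal/mol to -6.8 kcal/mol, by 1.2 kcal/mol.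

Taking the counted pairs of the class together, 206 pairs of 148 reactions, the sizes of the moves have these medians: 0.6 kcal/mol for a barrier, 0.4 kcal/mol for a gap; for eight of ten gaps the move is 1.1 kcal/mol or less; 141 of the pairs have a gap that is called in the gas phase: in the conductor-like model of toluene the order is kept in 137 of these, turned round in none and too close to call in 4; this pair is one of those counted.

When a further pair of the class is taken up, the gap in the conductor-like model of toluene is usually found within 1.1 kcal/mol of the gap in the gas phase; a single barrier moves further, though by less than twice as much: 0.6 kcal/mol in the median against 0.4 kcal/mol; none of these numbers says how accurate the continuum model is.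

This pair's own move of the gap, 1.2 kcal/mol, lies beyond the 1.1 kcal/mol that covers eight cases of ten; the order of the two holds, with the isopropoxy member the lower in the gas phase as in the conductor-like model of toluene.

How often such an estimate holds was counted on some computed cases of the class; for further cases it may hold less often.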